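`Cl[C:4]#[N+:1][O-:7].O=C1CC[CH:6]=[C:5]1Br`

Five atoms form the ring in which the bonds change at the saddle point of this step: C4, N1 and O7 of one molecule, and C5 and C6 of the other, in the reaction `Cl[C:4]#[N+:1][O-:7].O=C1CC[CH:6]=[C:5]1Br>>O=C1CC[C@@H:6]2[O:7][N:1]=[C:4](Cl)[C@:5]12Br`. The chlorine-bearing molecule is a nitrile oxide. Its C4 carries the chlorine atom and is triply bonded to N1, which bears a formal positive charge, and N1 is singly bonded to O7, which bears a formal negative charge. The other molecule is a cyclopentenone. Its ring holds five carbon atoms: the carbonyl carbon, two methylene carbons, C6 and C5. C5 carries the bromine atom and is bonded to the carbonyl carbon, C6 carries one hydrogen atom and is bonded to a methylene carbon, and a double bond joins C5 and C6.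

Which ends meet? The nitrile oxide offers a carbon end and an oxygen end, the alkene offers two carbon ends, and the drawn product pairs C4 with C5 and O7 with C6. Two new bonds thus form in this one step: C4-C5 forms, and O7-C6 forms. C4-N1 drops to a double bond, and C5-C6 drops to a single bond. The formal charges on N1 and O7 are gone in the product, where O7 is bonded to N1 and C6. C5 is then bonded to bromine, C4, C6 and the carbonyl carbon, and C6 to hydrogen, O7, C5 and a methylene carbon. The new ring shares the bond between C5 and C6 with the carbocycle, so the product is bicyclic. The chlorine atom stays on C4, the bromine atom stays on C5, and the carbonyl group and both methylene groups keep their bonds. How high is the barrier to this step?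

Each number in a solvent rests on single points at the gas-phase geometries, in electronic energy at B3LYP-D3(BJ)/def2-SVP, and is set against the gas phase; the barrier is counted from the complex of the two partners; up to 0.5 kcal/mol counts as about the same. For this step the calculation gives a barrier of 12.8 kcal/mol in the gas phase. In the conductor-like model acetonitrile lowers the barrier by 0.2 kcal/mol and toluene lowers it by 0.1 kcal/mol: both count as about the same as in the gas phase. In SMD acetonitrile lowers the barrier by 0.6 kcal/mol and toluene lowers it by 0.1 kcal/mol: the second counts as about the same as in the gas phase. For each solvent the two continuum models, the conductor-like one and SMD, give barriers within 0.5 kcal/mol of each other. The charges are IAO charges. The labelled atoms are C4, the chlorine-bearing carbon, N1 and O7 of the nitrile oxide, and C5 and C6, the alkene carbons of the cyclopentenone; at them C4-C5 and O7-C6 form, C4-N1 drops to a double bond and C5-C6 drops to a single bond. Signs aside, the labelled atoms bear 0.23 e less charge at the transition state than at the reactant end of the path. In every 100 steps computed alike whose labelled atoms bear over 0.10 e less charge, signs aside, at the transition state, acetonitrile in the conductor-like model lowers the barrier in 31, raises it in 34 and leaves it about the same in 35: this step belongs to the 35 with about the same barrier; in SMD acetonitrile lowers this step's barrier.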